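`C[C:7]#[N+:8][O-:5].C/[N:9]=[CH:3]/CCC#N`

Let us begin with the ring of five atoms in which the bonds change, C7, N8, O5, C3 and N9, and put the reaction on the board as drawn: `C[C:7]#[N+:8][O-:5].C/[N:9]=[CH:3]/CCC#N>>C[C:7]1=[N:8][O:5][C@@H:3](CCC#N)[N:9]1C`. On the left, C7 carries a methyl group and a triple bond to N8. N8 bears a formal positive charge, and O5, attached to N8, bears a formal negative charge. In the other molecule, N9 carries a methyl group and a double bond to C3, and C3 carries a hydrogen and a chain that ends in a cyano group.

The step drawn here, read from left to right, is a 1,3-dipolar cycloaddition of a nitrile oxide to an imine.

Reading across the arrow, two bonds form: C7-N9 and O5-C3. N9-C3 drops to a single bond, C7-N8 drops to a double bond, and the drawing of the product has no formal charges.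

Now the questions for the board. How high is this saddle point? From which minimum do we count it? And how far does the number move when the geometries stay and the level changes?

We fix our convention now: here the level is ωB97M-V/def2-TZVP//B3LYP-D3(BJ)/def2-SVP in the gas phase, energies are told in electronic energy and a barrier is measured from the separated molecules, save where something else is named. The calculation gives a 10.4 kcal/mol barrier in electronic energy above the separated molecules at ωB97M-V/def2-TZVP//B3LYP-D3(BJ)/def2-SVP in the gas phase.

The two partners also form a complex at the reactant end of the path, and that gives us a second starting point. The same saddle point then carries a 16.3 kcal/mol barrier in electronic energy above the complex of the two partners at ωB97M-V/def2-TZVP//B3LYP-D3(BJ)/def2-SVP in the gas phase. How far apart do the two zeros lie on the level of the geometries themselves? There we find a 7.0 kcal/mol barrier in electronic energy above the separated molecules at B3LYP-D3(BJ)/def2-SVP in the gas phase. Counted from the complex of the two partners the barrier in electronic energy at B3LYP-D3(BJ)/def2-SVP in the gas phase is 7.9 kcal/mol higher than counted from the separated molecules. One caution: in a basis of this size each partner borrows the other's basis functions once the two are close, which lowers the complex and the transition state by a few kcal/mol against the separated molecules (basis-set superposition).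

Next we hold the geometries still and change only the level. On the geometries optimised at B3LYP-D3(BJ)/def2-SVP, the saddle point's and those of the minima on both sides, the barrier in electronic energy above the separated molecules in the gas phase comes to 7.0 kcal/mol at B3LYP-D3(BJ)/def2-SVP, 9.2 kcal/mol at B3LYP-D3(BJ)/def2-TZVP, 10.7 kcal/mol at M06-2X/6-311+G(d,p), 10.1 kcal/mol at M06-2X/6-31G(d) and 10.4 kcal/mol at ωB97M-V/def2-TZVP. We take the shifts one at a time, each against the level of the geometries.

Set against B3LYP-D3(BJ)/def2-SVP, B3LYP-D3(BJ)/def2-TZVP//B3LYP-D3(BJ)/def2-SVP raises the barrier, counted from the separated molecules, by 2.2 kcal/mol; both barriers are in electronic energy in the gas phase. Next, set against B3LYP-D3(BJ)/def2-SVP, M06-2X/6-31G(d)//B3LYP-D3(BJ)/def2-SVP raises the barrier, counted from the separated molecules, by 3.1 kcal/mol; both barriers are in electronic energy in the gas phase. Then, set against B3LYP-D3(BJ)/def2-SVP, M06-2X/6-311+G(d,p)//B3LYP-D3(BJ)/def2-SVP raises the barrier, counted from the separated molecules, by 3.7 kcal/mol; both barriers are in electronic energy in the gas phase.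

Where does the step lead? The ring is closed in `C[C:7]1=[N:8][O:5][C@@H:3](CCC#N)[N:9]1C`, with O5 bonded to C3 and N9 bonded to C7. The step has a reaction energy of -32.6 kcal/mol in electronic energy between the minima at the two ends of the path at B3LYP-D3(BJ)/def2-SVP in the gas phase. The path ends with a reaction energy of -40.3 kcal/mol in electronic energy between the minima at the two ends of the path at ωB97M-V/def2-TZVP//B3LYP-D3(BJ)/def2-SVP in the gas phase.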